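`C[S@@:7]([CH2:3][C:9](F)=[CH2:4])=[O:1]`

A fluorine atom sits on C9, the middle carbon of the allyl part in `C[S@@:7]([CH2:3][C:9](F)=[CH2:4])=[O:1]>>C[S:7][O:1][CH2:4][C:9](F)=[CH2:3]`, and a methyl group sits on S7. The reactant is a sulfoxide: S7 carries the doubly bonded O1 and the methylene carbon C3, and C3 is joined to C9, which has a double bond to the methylene end C4. The fluorine stands next to both C3 and C4, and these two carbons bear only hydrogen besides. The new bond C4-O1 forms at the methylene end of the double bond, and C3-S7 breaks in the same step. The atoms O1, S7, C3, C9 and C4 make up a ring of five atoms at the transition state. In that step C9-C3 rises to a double bond, C4-C9 drops to a single bond, and S7-O1 drops to a single bond. The product is a sulfenate ester: O1 now bears S7 and C4, and C3 is the new methylene end of the double bond. Of this reaction's class 32 reactions are computed by us and summarised on a card (the numbers of one class's reactions, counted together); each is, as drawn, a [2,3]-sigmatropic rearrangement of an allylic sulfoxide or selenoxide (the Mislow-Evans type); they all start from allyl methyl sulfoxide, an allyl methyl sulfoxide with a group on the middle carbon, an (E) group on the far end carbon or two methyl groups on the far end carbon of the allyl part, or a sulfoxide with an unsubstituted allyl group and a carbon group other than methyl on sulfur; each holds 6 to 11 non-hydrogen atoms in all. The setting: electronic energy, ωB97M-V/def2-TZVP//B3LYP-D3(BJ)/def2-SVP, the gas phase; a barrier is measured from the minimum at the reactant end of the path. Half of the card's barriers lie under 25.6 kcal/mol, half over it; the middle eight tenths reach from 23.8 kcal/mol to 28.6 kcal/mol. The card's test on itself: each member is left out in turn and given the median of the others; the mean absolute error is 1.6 kcal/mol, and 75% of the estimates lie within two kcal/mol. Made without this reaction, the estimate is 25.6 kcal/mol. The calculation on this reaction itself puts the barrier at 28.5 kcal/mol. Against the card's middle eight tenths this barrier lies at the span's upper edge, within 0.1 kcal/mol of that end. The estimate stands 2.9 kcal/mol too low, which is larger than the 1.6 kcal/mol that the card errs by on the mean. At the saddle point, for C4-O1 eight of ten of the card's reactions have 2.02 Å to 2.12 Å, the card estimates 2.07 Å, and the calculation gives 2.06 Å; for C3-S7 eight of ten of the card's reactions have 2.42 Å to 2.54 Å, the card estimates 2.48 Å, and the calculation gives 2.52 Å.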